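What path does the reaction `COc1cccc([C:4](=O)[O:1]/[CH:9]=[CH:5]\[CH:2]=[N:3]\C)c1>>COc1cccc([C:4](=O)[N:3](C)/[CH:2]=[CH:5]\[CH:9]=[O:1])c1` follow, and how high is its barrier?

On the left, O1 is bonded to the carbonyl carbon C4, which bears an aryl ring with a methoxy group. On its other side O1 is bonded to C9. C9 is double-bonded to C5, C5 is joined to C2, and C2 is double-bonded to N3, which carries a methyl group. On the right, N3 is bonded to C4 and still carries its methyl group, while O1 is the aldehyde oxygen on C9. N3-C4 forms and O1-C4 breaks. C2-C5 and C9-O1 each rise to a double bond, and N3-C2 and C5-C9 each drop to a single bond.

The step drawn here, read from left to right, is a 1,5-shift of an acyl group from oxygen to nitrogen.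

From the structures one would expect N3 to attack C4 as the nucleophile, with O1 as the leaving group. The forecaster reasoned that N3-C4 would build up while O1-C4 stayed largely intact, and that the loss of O1 would come as a second stage behind the highest point. The forecaster expected a central transition state, since forming the amide from this ester should be strongly downhill. The forecaster reasoned that the height of the barrier should come from unassisted attack of a neutral imine nitrogen on an ester carbonyl.

Unless something else is named, an energy here is an electronic energy at B3LYP-D3(BJ)/def2-SVP in the gas phase, and a barrier is counted from the minimum at the reactant end of the path. The bond orders are of Wiberg's kind, in the IAO basis.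

The atoms to watch along the path are N3, C4 and O1. At 1% of the stretch of the path in which the bonds change the electronic energy at B3LYP-D3(BJ)/def2-SVP in the gas phase is 2.5 kcal/mol above the minimum at the reactant end of the path, with N3-C4 at 2.38 Å (bond order 0.08), O1-C4 at 1.40 Å (0.93).

Where does the transition state lie? The transition state lies at 35% of the stretch of the path in which the bonds change. The blind forecast that the transition state would be central does not hold: judged by how far the bond changes have come, the transition state is early.

The summit of the path carries an 8.2 kcal/mol barrier in electronic energy above the minimum at the reactant end of the path at B3LYP-D3(BJ)/def2-SVP in the gas phase, set beside a 9.6 kcal/mol barrier in electronic energy above the minimum at the reactant end of the path at ωB97M-V/def2-TZVP//B3LYP-D3(BJ)/def2-SVP in the gas phase. For the height of the barrier, the blind forecast of 26.0 kcal/mol for the barrier in electronic energy above the minimum at the reactant end of the path at B3LYP-D3(BJ)/def2-SVP in the gas phase was 17.8 kcal/mol too high.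

The two bonds at C4 each have a marker of their own on the path. N3-C4 reaches half of its change at 37% of the stretch of the path in which the bonds change, and O1-C4 reaches half of its change at 47% of that stretch. Concerning the sequence, the blind forecast that N3-C4 would change before O1-C4 along the path has the numbers leaning in its favour: they put N3-C4 ahead, though not by enough on every measure for a firm call. As to the shape of the path, the forecast that the path would run in two stages does not hold: the path runs in one stage.

The same two bonds at C4 come next, N3-C4 and O1-C4. At 50% of the stretch of the path in which the bonds change the electronic energy at B3LYP-D3(BJ)/def2-SVP in the gas phase is 5.6 kcal/mol above the minimum at the reactant end of the path, with N3-C4 at 1.58 Å (bond order 0.76), O1-C4 at 1.76 Å (0.43). At 50% of that stretch the path is not yet at its end: the energy there lies 11.2 kcal/mol above the minimum at the product end of the path. Overall the step has a reaction energy in electronic energy between the minima at the two ends of the path at B3LYP-D3(BJ)/def2-SVP in the gas phase that comes to -5.6 kcal/mol.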